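`O=C[C:5]([CH:6]=[CH2:9])=[CH2:7].FC(F)[CH:1]=[O:8]`

The ring of reacting atoms at the saddle point has six members, C7, C5, C6, C9, C1 and O8, in the step `O=C[C:5]([CH:6]=[CH2:9])=[CH2:7].FC(F)[CH:1]=[O:8]>>O=C[C:5]1=[CH:6][CH2:9][C@H:1](C(F)F)[O:8][CH2:7]1`. The step drawn here, read from left to right, is a hetero-Diels-Alder reaction of a diene with a heterodienophile. The diene `[CH2:9]=[CH:6][C:5](=[CH2:7])C=O` carries a formyl group on C5, and the same carbon holds the methylene end C7 and the vinyl group C6-C9. The heterodienophile `[O:8]=[CH:1]C(F)F` is an aldehyde whose carbon C1 bears the difluoromethyl group and whose oxygen is O8. Two bonds form: C9-C1 and C7-O8 close a new ring. C1-O8 drops to a single bond, as do C9-C6 and C5-C7, and C6-C5 rises to a double bond. The product `O=C[C:5]1=[CH:6][CH2:9][C@H:1](C(F)F)[O:8][CH2:7]1` keeps the formyl group on C5. The saddle point is endo, the reference group being the difluoromethyl group. It and the minima on both sides were optimised at B3LYP-D3(BJ)/def2-SVP, and every other level here is a single point on those geometries. How high is the barrier at each level? What reaction energy does each level give? How far does each barrier stand from the value at the geometry's own level?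

Unless something else is named, an energy here is an electronic energy at B3LYP-D3(BJ)/def2-SVP in the gas phase and a barrier is counted from the separated molecules. The geometry's own level gives the step a barrier of 11.2 kcal/mol at B3LYP-D3(BJ)/def2-SVP in the gas phase, in electronic energy, above the separated molecules. A change of basis set brings a barrier of 10.2 kcal/mol at B3LYP-D3(BJ)/6-31G(d)//B3LYP-D3(BJ)/def2-SVP in the gas phase, in electronic energy, above the separated molecules. The next single point yields a barrier of 9.0 kcal/mol at PBE0-D3(BJ)/def2-SVP//B3LYP-D3(BJ)/def2-SVP in the gas phase, in electronic energy, above the separated molecules. The calculation then arrives at a barrier of 14.8 kcal/mol at M06-2X/6-311+G(d,p)//B3LYP-D3(BJ)/def2-SVP in the gas phase, in electronic energy, above the separated molecules. Another level on those geometries has a barrier of 16.5 kcal/mol at ωB97X-D/6-311+G(d,p)//B3LYP-D3(BJ)/def2-SVP in the gas phase, in electronic energy, above the separated molecules. The list closes with a barrier of 16.8 kcal/mol at ωB97M-V/def2-TZVP//B3LYP-D3(BJ)/def2-SVP in the gas phase, in electronic energy, above the separated molecules.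

Now the energy of the whole step, from the diene and the aldehyde to the product. The geometry's own level gives a reaction energy of -38.0 kcal/mol at B3LYP-D3(BJ)/def2-SVP in the gas phase, in electronic energy, between the separate, relaxed molecules of the two sides. Beside it stands a reaction energy of -37.7 kcal/mol at B3LYP-D3(BJ)/6-31G(d)//B3LYP-D3(BJ)/def2-SVP in the gas phase, in electronic energy, between the separate, relaxed molecules of the two sides. The next entry is a reaction energy of -47.1 kcal/mol at PBE0-D3(BJ)/def2-SVP//B3LYP-D3(BJ)/def2-SVP in the gas phase, in electronic energy, between the separate, relaxed molecules of the two sides. The step then shows a reaction energy of -39.6 kcal/mol at M06-2X/6-311+G(d,p)//B3LYP-D3(BJ)/def2-SVP in the gas phase, in electronic energy, between the separate, relaxed molecules of the two sides. Another single point returns a reaction energy of -37.4 kcal/mol at ωB97X-D/6-311+G(d,p)//B3LYP-D3(BJ)/def2-SVP in the gas phase, in electronic energy, between the separate, relaxed molecules of the two sides. The remaining level has a reaction energy of -37.6 kcal/mol at ωB97M-V/def2-TZVP//B3LYP-D3(BJ)/def2-SVP in the gas phase, in electronic energy, between the separate, relaxed molecules of the two sides.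

How far, then, does each barrier stand from the value at the geometry's own level? Taking the levels in the same order, with B3LYP-D3(BJ)/def2-SVP as the reference, B3LYP-D3(BJ)/6-31G(d)//B3LYP-D3(BJ)/def2-SVP moves the barrier, counted from the separated molecules, by no more than 1.0 kcal/mol, in electronic energy in the gas phase: the two values count as about the same. For the next level, with B3LYP-D3(BJ)/def2-SVP as the reference, PBE0-D3(BJ)/def2-SVP//B3LYP-D3(BJ)/def2-SVP gives a barrier, counted from the separated molecules, that is 2.2 kcal/mol lower, in electronic energy in the gas phase. Turning to the levels with the triple-zeta basis sets, with B3LYP-D3(BJ)/def2-SVP as the reference, M06-2X/6-311+G(d,p)//B3LYP-D3(BJ)/def2-SVP gives a barrier, counted from the separated molecules, that is 3.6 kcal/mol higher, in electronic energy in the gas phase. Then, with B3LYP-D3(BJ)/def2-SVP as the reference, ωB97X-D/6-311+G(d,p)//B3LYP-D3(BJ)/def2-SVP gives a barrier, counted from the separated molecules, that is 5.3 kcal/mol higher, in electronic energy in the gas phase. Finally, with B3LYP-D3(BJ)/def2-SVP as the reference, ωB97M-V/def2-TZVP//B3LYP-D3(BJ)/def2-SVP gives a barrier, counted from the separated molecules, that is 5.6 kcal/mol higher, in electronic energy in the gas phase.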